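The forecaster could see the structures of the reacting molecules and of the product, the bonds that change, the level and the medium. It could see no number of the calculation. The reaction as drawn is `F/[CH:5]=[CH:7]/[CH:4]=[CH2:3].N#C[C:8]#[CH:2]>>N#C[C:8]1=[CH:2][CH2:3][CH:4]=[CH:7][C@H:5]1F`. The step drawn here, read from left to right, is a Diels-Alder reaction with an alkyne as the dienophile. Partner A is `[CH2:3]=[CH:4]/[CH:7]=[CH:5]/F`, which bears C3, C4, C5 and C7, and partner B is `[CH:2]#[C:8]C#N`, which bears C2 and C8.

In partner A the chain runs from C3 through C4 and C7 to C5, with a methylene end at C3 and fluorine on C5. In partner B the cyano group stands on C8, and C2 bears hydrogen. C3-C2 and C5-C8 are the new bonds, and they close a six-membered ring. C3-C4 and C7-C5 each drop to a single bond, C4-C7 rises to a double bond, and C2-C8 drops to a double bond.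

The forecaster reasoned that the cyano group would pull electron density out of the alkyne. It expected C2, remote from that group, to be the most electrophilic alkyne carbon. Fluorine on C5 was thought to act as a weak donor that would push the highest occupied orbital of the diene toward C3. The forecaster concluded that C3 should be the most nucleophilic diene carbon and that it should meet C2. C3-C2 should therefore be the shorter of the two forming bonds at the transition state, and C5-C8 should stay noticeably longer. The forecaster guessed a length for each of them.

For the height of the barrier, the forecaster reasoned that an unactivated diene and an unactivated alkyne would be costly. It argued that the cyano group would lower the acceptor orbital substantially and that the polarization would help further. Fluorine on the diene terminus was expected to give a slight extra push and to add a small cost at C5. The forecaster inferred a figure for the barrier from this balance.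

The position of the transition state on the path was the last question. The forecaster reasoned that the reaction would release much energy but that the forming bonds would still be long at that point. It also assumed that the ring would be only partly pyramidalized. It concluded that the transition state would be central.

The optimised transition state has a single imaginary frequency of 420i cm-1. Of the stretching of the two forming bonds in the imaginary mode, C3-C2 makes up 75%. Along the path the bonds change in one stage.

The geometry of this structure comes next, one forming bond at a time. The optimised structure has C3-C2 measuring 2.10 Å at the transition state. The forecast of 2.15 Å for C3-C2 turned out 0.05 Å too long, which counts as a hit. The bond at the fluorinated carbon shows C5-C8 measuring 2.58 Å, and the forecast of 2.45 Å for C5-C8 turned out 0.13 Å too short, which counts as a hit. The path ends with C3-C2 measuring 1.49 Å at the product end of the path and C5-C8 measuring 1.51 Å.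

How far have the bonds come at the transition state? By bond order is meant the Wiberg bond order in the IAO basis, by charge the IAO charge, at B3LYP-D3(BJ)/def2-SVP. On this scale the forming bonds stand at a C3-C2 bond order of 0.39 at the transition state and a C5-C8 bond order of 0.17. C3-C2 has made 37% of its change in bond order, and C5-C8 has made 17% of its change in bond order. The chain of partner A carries a C4-C7 bond order of 1.31, a C3-C4 bond order of 1.51 and a C7-C5 bond order of 1.57. In partner B the computed structure has a C2-C8 bond order of 2.38. On average the two forming bonds stand at 27% of their change in bond order. The blind forecast that the transition state would be central does not hold: the saddle point is early.

The energies remain. The setting, unless another is named: electronic energy, ωB97M-V/def2-TZVP//B3LYP-D3(BJ)/def2-SVP, the gas phase, with a barrier measured from the separated molecules. Between the two sides of the drawn equation the calculation gives a reaction energy of -67.1 kcal/mol at ωB97M-V/def2-TZVP//B3LYP-D3(BJ)/def2-SVP in the gas phase, in electronic energy, between the separate, relaxed molecules of the two sides. The energy of the transition state can be split into the cost of bringing each partner into its shape there and the interaction of the two distorted partners. The 14.3 kcal/mol of electronic energy to distort partner A, the 10.9 kcal/mol of electronic energy to distort partner B and the electronic interaction energy of -12.3 kcal/mol between them add up to the barrier of 12.9 kcal/mol in electronic energy above the separated molecules at B3LYP-D3(BJ)/def2-SVP in the gas phase. The climb in the setting named above comes out as a 19.7 kcal/mol barrier at ωB97M-V/def2-TZVP//B3LYP-D3(BJ)/def2-SVP in the gas phase, in electronic energy, above the separated molecules. The blind forecast of 22.0 kcal/mol for the barrier in electronic energy above the separated molecules at ωB97M-V/def2-TZVP//B3LYP-D3(BJ)/def2-SVP in the gas phase turned out 2.3 kcal/mol too high.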